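`N#C[C:9]1(C#N)[CH2:6][N:8]1c1cccc([N+](=O)[O-])c1`

Two cyano groups sit on C9 of the ring in `N#C[C:9]1(C#N)[CH2:6][N:8]1c1cccc([N+](=O)[O-])c1`. Next to it in the ring stands C6, a methylene carbon with two hydrogens and no other substituent, and next to both stands N8, which carries a phenyl ring with a nitro group meta to the nitrogen. The ring in the reactant is three-membered, with two carbons and one nitrogen. C9 has no hydrogen: its four bonds go to the two cyano carbons, to C6 and to N8.

The step as drawn is `N#C[C:9]1(C#N)[CH2:6][N:8]1c1cccc([N+](=O)[O-])c1>>N#C[C-:9](C#N)[N+:8](c1cccc([N+](=O)[O-])c1)=[CH2:6]`. As drawn, from left to right, this step is a ring opening of an aziridine to an azomethine ylide. Comparing the two sides, C9-C6 breaks. N8-C6 rises to a double bond. No atom is lost or gained, so reactant and product are isomers. The link between N8 and C9 stands on both sides, the two cyano groups stay on C9, the nitrophenyl group stays on N8, and C6 keeps its two hydrogens. In the product as drawn, C9 carries a formal negative charge and N8 a formal positive charge. The three-membered ring is gone. The nitro group has the same drawing on both sides and takes no part in the bond changes as drawn.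

Several questions stay open. How high does the path climb from the ring to the transition state? Where on the path does that transition state lie? How long is C9-C6 at that point, and what bond order remains there? Is there a minimum between the two ends?

The path can now be followed from the ring end. For the energies, what follows is electronic energy at B3LYP-D3(BJ)/def2-SVP in the gas phase wherever nothing else is named, with each barrier counted from the minimum at the reactant end of the path. For the bonds, bond orders are Wiberg bond orders in the IAO basis. The pair to watch is C9 and C6, the two ring atoms whose bond breaks. 4% into the stretch of the path in which the bonds change, the electronic energy at B3LYP-D3(BJ)/def2-SVP in the gas phase stands at 9.3 kcal/mol above the minimum at the reactant end of the path; C9-C6 is 1.60 Å long (bond order 0.86).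

The next thing to look for along the path is the energy maximum. Where does it lie? The transition state comes at 64% of the stretch of the path in which the bonds change, and judged by how far the bond changes have come, the transition state is central. On the same scale of progress, C9-C6 is half changed at 58% of the stretch of the path in which the bonds change. Is there a minimum between the two ends? The path runs in one stage.

How high is the transition state? The climb from the ring comes out as a 25.3 kcal/mol barrier in electronic energy above the minimum at the reactant end of the path at B3LYP-D3(BJ)/def2-SVP in the gas phase. Beside it stands a 33.5 kcal/mol barrier in electronic energy above the minimum at the reactant end of the path at ωB97M-V/def2-TZVP//B3LYP-D3(BJ)/def2-SVP in the gas phase.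

What do C9 and C6 look like at the transition state? 64% into the stretch of the path in which the bonds change, the electronic energy at B3LYP-D3(BJ)/def2-SVP in the gas phase stands at 25.3 kcal/mol above the minimum at the reactant end of the path; C9-C6 is 2.02 Å long (bond order 0.51). The point at 64% of that stretch is not the path's end: its energy stands 24.6 kcal/mol above the minimum at the product end of the path. The whole step carries a 0.7 kcal/mol reaction energy in electronic energy between the minima at the two ends of the path at B3LYP-D3(BJ)/def2-SVP in the gas phase. B3LYP-D3(BJ)/def2-SVP puts this step's reaction energy too low: on the same geometries ωB97M-V/def2-TZVP gives +8.7 kcal/mol.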